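The forecaster could see the two structures, the bonds that change, the level, the medium and the question put to it. It could see no number of the calculation: no energy, no length, no charge. So you and the forecaster start level, with a drawing and a pencil. Here is the step: `C[SiH2:4][C:8](CC#N)=[O:2]>>C[SiH2:4][O:2][C:8]CC#N`. The step drawn here, read from left to right, is a 1,2-shift of silicon from carbon to oxygen in an acylsilane.

Read the left side with me. Si4 carries a methyl group and two hydrogens, and it is bound to C8. C8 is the carbonyl carbon: it holds O2 by a double bond and also carries a methylene group that ends in the cyano group. Now read the right side. Si4 sits on O2, and C8 has two neighbours, O2 and the methylene carbon. Si4-O2 forms, Si4-C8 breaks, and C8-O2 drops to a single bond.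

What would someone with only these drawings make of them? The forecaster pictured a three-membered cyclic transition state in which Si4 would bridge C8 and O2. To the forecaster, silicon would be well suited to that role, being large, polarizable and ready to accept a fifth partner. The forecaster reasoned that a strong silicon-oxygen bond and a comparatively weak silicon-carbon bond would pull the silicon across. It judged that the singlet carbene on the right would be much less stable than the ketone on the left. The forecaster concluded that the step should be substantially endothermic. For such a step the transition state should resemble the product, so it should stand late on the path. The forecaster expected Si4-O2 to be well on its way to formed at the saddle point. It expected Si4-C8 to be considerably stretched and still unsevered, since silicon should be comfortable in a bridged, roughly pentacoordinate arrangement. The forecaster guessed a figure for the barrier and for each of the two distances.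

Now open the calculation. What does the path look like? The path has a single stage, and its saddle point has a single imaginary frequency of 210i cm-1. Which bonds move in that mode? Of the stretching of the two forming and breaking bonds in the imaginary mode, Si4-C8 makes up 53%.

Take Si4-C8, the bond that breaks. The calculation opens with Si4-C8 at 1.95 Å at the reactant end of the path, and next comes Si4-C8 at 2.05 Å at the transition state. The forecast of 2.25 Å for Si4-C8 is 0.20 Å longer than the calculated value.

Now Si4-O2, the bond that forms. The saddle point in the calculation has Si4-O2 at 1.88 Å. On this distance, the forecast of 1.90 Å for Si4-O2 is 0.02 Å longer than the calculated value and counts as a hit. The product structure closes the path with Si4-O2 at 1.75 Å at the product end of the path.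

How high is the climb? Before any energy, agree on the terms: unless something else is named, barriers are counted from the minimum at the reactant end of the path and given in enthalpy, in the gas phase, at ωB97M-V/def2-TZVP//B3LYP-D3(BJ)/def2-SVP. For the step as a whole, the calculation has a reaction energy of 25.6 kcal/mol at ωB97M-V/def2-TZVP//B3LYP-D3(BJ)/def2-SVP in the gas phase, in enthalpy, between the minima at the two ends of the path. Does the medium move the barrier? Going from the gas phase to the SMD (solvation model based on density) continuum model of acetonitrile at B3LYP-D3(BJ)/def2-SVP, in electronic energy, moves the barrier, counted from the reactant at its lowest located minimum, by 0.2 kcal/mol: the two values count as about the same. Now the barrier itself, level by level: one set of structures, the saddle point and the minima on both sides as optimised at B3LYP-D3(BJ)/def2-SVP, gives a barrier in enthalpy above the minimum at the reactant end of the path in the gas phase of 37.5 kcal/mol at B3LYP-D3(BJ)/def2-SVP, 34.6 kcal/mol at B3LYP/6-31G(d), 36.3 kcal/mol at B3LYP-D3(BJ)/6-31G(d), 33.8 kcal/mol at ωB97X-D/def2-TZVP and 30.7 kcal/mol at ωB97M-V/def2-TZVP. The blind forecast of 36.0 kcal/mol for the barrier in enthalpy above the minimum at the reactant end of the path at ωB97M-V/def2-TZVP//B3LYP-D3(BJ)/def2-SVP in the gas phase lies 5.3 kcal/mol over the calculated value.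

What remains is the look of the saddle point, and for that you need one more convention: by bond order is meant the Wiberg bond order in the IAO basis, by charge the IAO charge, at B3LYP-D3(BJ)/def2-SVP. The three bonds you read off the drawing stand like this: Si4-O2 with a bond order of 0.40 at the transition state, Si4-C8 with a bond order of 0.48 and C8-O2 with a bond order of 1.65. And the atoms? The silicon goes from 0.72 e on Si4 at the reactant end of the path to 0.96 e on Si4 at the transition state. The oxygen goes from -0.35 e on O2 at the reactant end of the path to -0.43 e on O2 at the transition state. The carbon goes from 0.15 e on C8 at the reactant end of the path to 0.07 e on C8 at the transition state.

How far along are the two bonds? Si4-O2 has covered 58% of the way to its product bond order, and Si4-C8 has covered 47% of the way to its product bond order. On average the two forming and breaking bonds stand at 52% of their change in bond order, with a synchronicity of 0.90 at the transition state. As for where the saddle point stands on the path, the blind forecast that the transition state would be late does not hold: the saddle point is central.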